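I start from the ring of atoms in which the bonds change, and this step contains it: `CS[C:2](=[S:8])[O:6][CH2:3]/[CH:9]=[CH:4]/c1cccc(C(F)(F)F)c1>>CS[C:2]([S:8][C@H:4](c1cccc(C(F)(F)F)c1)[CH:9]=[CH2:3])=[O:6]`. Six atoms make that ring: S8, C2, O6, C3, C9 and C4. I walk around it. S8 is double-bonded to C2. C2 carries the methylthio group and is joined to O6. O6 is joined to the methylene carbon C3. C3 is joined to C9, and C9 is double-bonded to C4. C4 carries the aryl ring with its trifluoromethyl group.

The step drawn here, read from left to right, is a [3,3] rearrangement of an O-allylic thiono compound to the S-allylic thiolo compound, drawn as one step.

I compare the two ends of the drawing. S8-C4 forms. O6-C3 breaks. C2-O6 rises to a double bond and S8-C2 drops to a single bond. C3-C9 rises to a double bond and C9-C4 drops to a single bond. In the calculation, the six atoms of the ring form a chair at the saddle point.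

Now I have my questions. How high is that saddle point? What happens to the number when I change the kind of energy? What happens when I keep the geometries and change the level? What does solvent do? Where does the step end?

I fix my terms before I quote anything: what follows is electronic energy at ωB97M-V/def2-TZVP on geometries from B3LYP-D3(BJ)/def2-SVP in the gas phase, with each barrier counted from the reactant at its lowest located minimum, wherever nothing else is named. My starting point is a 28.9 kcal/mol barrier at ωB97M-V/def2-TZVP//B3LYP-D3(BJ)/def2-SVP in the gas phase, in electronic energy, above the reactant at its lowest located minimum.

Now the kinds of energy, one at a time. With zero-point energy, I have a 27.4 kcal/mol barrier at ωB97M-V/def2-TZVP//B3LYP-D3(BJ)/def2-SVP in the gas phase, in electronic energy with zero-point energy, above the reactant at its lowest located minimum. Enthalpy is next, and the calculation assigns a 27.2 kcal/mol barrier at ωB97M-V/def2-TZVP//B3LYP-D3(BJ)/def2-SVP in the gas phase, in enthalpy, above the reactant at its lowest located minimum.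

The free energy of activation is the difference in free energy between the saddle point and the starting minimum, and it is the quantity that enters a rate constant.

The harmonic treatment yields a 28.4 kcal/mol barrier at ωB97M-V/def2-TZVP//B3LYP-D3(BJ)/def2-SVP in the gas phase, in free energy (harmonic, 1 atm), above the reactant at its lowest located minimum. Changing the standard state, I get a 28.4 kcal/mol barrier at ωB97M-V/def2-TZVP//B3LYP-D3(BJ)/def2-SVP in the gas phase, in free energy (harmonic, 1 M), above the reactant at its lowest located minimum. The other treatment of the low modes yields a 28.1 kcal/mol barrier at ωB97M-V/def2-TZVP//B3LYP-D3(BJ)/def2-SVP in the gas phase, in free energy (low modes after Grimme, 1 atm), above the reactant at its lowest located minimum. With that treatment and the other standard state, I arrive at a 28.1 kcal/mol barrier at ωB97M-V/def2-TZVP//B3LYP-D3(BJ)/def2-SVP in the gas phase, in free energy (low modes after Grimme, 1 M), above the reactant at its lowest located minimum.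

Next I hold the geometries still and change the level. One set of structures, the saddle point and the minima on both sides as optimised at B3LYP-D3(BJ)/def2-SVP, gives a barrier in electronic energy above the reactant at its lowest located minimum in the gas phase of 23.3 kcal/mol at B3LYP-D3(BJ)/def2-SVP, 26.7 kcal/mol at B3LYP/6-31G(d), 30.7 kcal/mol at M06-2X/def2-TZVP and 28.9 kcal/mol at ωB97M-V/def2-TZVP. I measure each against the level of the geometries. For the first comparison, going from B3LYP-D3(BJ)/def2-SVP to B3LYP/6-31G(d)//B3LYP-D3(BJ)/def2-SVP, in electronic energy in the gas phase, raises the barrier, counted from the reactant at its lowest located minimum, by 3.4 kcal/mol. For the second, going from B3LYP-D3(BJ)/def2-SVP to M06-2X/def2-TZVP//B3LYP-D3(BJ)/def2-SVP, in electronic energy in the gas phase, raises the barrier, counted from the reactant at its lowest located minimum, by 7.4 kcal/mol.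

Solvent comes last, and I take the continuum models one at a time. At B3LYP-D3(BJ)/def2-SVP, in electronic energy, a conductor-like polarizable continuum model of acetonitrile in place of the gas phase lowers the barrier, counted from the reactant at its lowest located minimum, by 1.9 kcal/mol. Next, at B3LYP-D3(BJ)/def2-SVP, in electronic energy, the SMD (solvation model based on density) continuum model of acetonitrile in place of the gas phase lowers the barrier, counted from the reactant at its lowest located minimum, by 1.3 kcal/mol. I change the solvent now, and at B3LYP-D3(BJ)/def2-SVP, in electronic energy, a conductor-like polarizable continuum model of toluene in place of the gas phase lowers the barrier, counted from the reactant at its lowest located minimum, by 1.1 kcal/mol. Finally, at B3LYP-D3(BJ)/def2-SVP, in electronic energy, the SMD (solvation model based on density) continuum model of toluene in place of the gas phase moves the barrier, counted from the reactant at its lowest located minimum, by 0.3 kcal/mol: the two values count as about the same.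

Now the end of the path. The step has a -2.5 kcal/mol reaction energy at B3LYP-D3(BJ)/def2-SVP in the gas phase, in electronic energy, between the minima at the two ends of the path. It also has a -5.1 kcal/mol reaction energy at ωB97M-V/def2-TZVP//B3LYP-D3(BJ)/def2-SVP in the gas phase, in electronic energy, between the minima at the two ends of the path.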